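Have a look at this step with me: `C=[C:3](C)[C:5](=O)[O:1][C:9](C)=O>>C=[C:3](C)[C:9](C)=O.O=[C:5]=[O:1]`. What came to the forecaster's mind on seeing these structures? The forecaster thought of a thermal loss of carbon dioxide from a mixed anhydride.

Read the drawing along with it. C5 carries the isopropenyl group through C3, and O1 bridges C5 to the acetyl carbon C9. On the product side C3 sits on C9, and C5 leaves with O1 and its other oxygen as carbon dioxide. So C9-C3 forms, C5-C3 breaks, C9-O1 breaks, and C5-O1 rises to a double bond.

How high should such a climb be? The forecaster pictured a four-centre rearrangement in which C3 would slide from one carbonyl carbon to the other. It reasoned that migrations of this kind are costly. It argued that the migrating carbon would have to bond to both carbonyl carbons at once with poor overlap. It also reasoned that the carbon-oxygen bond at C9 would need a substantial stretch before C9 could accept C3. The isopropenyl group was thought to help a little, and the acetyl carbonyl should make C9 a reasonable acceptor.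

And where on the path should the transition state lie? The forecaster expected the whole step to release a good deal of energy because carbon dioxide leaves and the product is a conjugated enone. It concluded that the transition state would stay off the product side. The forecaster judged that the cost of the four-centre array and that release of energy would balance, and it concluded that the transition state would be central. It pictured both C5-C3 and C9-O1 as stretched at that point, and it guessed a length for each along with a figure for the barrier.

Now to the calculation. One convention comes before any energy: barriers are counted from the minimum at the reactant end of the path; unless something else is named they are given in electronic energy, in the gas phase, at ωB97M-V/def2-TZVP//B3LYP-D3(BJ)/def2-SVP. The calculation arrives at a barrier of 63.0 kcal/mol in electronic energy above the minimum at the reactant end of the path at ωB97M-V/def2-TZVP//B3LYP-D3(BJ)/def2-SVP in the gas phase. The blind forecast of 58.0 kcal/mol for the barrier in electronic energy above the minimum at the reactant end of the path at ωB97M-V/def2-TZVP//B3LYP-D3(BJ)/def2-SVP in the gas phase came out 5.0 kcal/mol too low. For the step as a whole you get a reaction energy in electronic energy between the minima at the two ends of the path at ωB97M-V/def2-TZVP//B3LYP-D3(BJ)/def2-SVP in the gas phase that comes to -9.1 kcal/mol.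

What about the geometry? The saddle point carries a single imaginary frequency of 676i cm-1. And what moves in that mode? C9-C3 makes up 41% of the stretching of the three forming and breaking bonds in the imaginary mode, C5-C3 makes up 39% of the stretching of the three forming and breaking bonds in the imaginary mode and C9-O1 makes up 20% of the stretching of the three forming and breaking bonds in the imaginary mode.

Take the link between C5 and C3. The optimised structure has C5-C3 at 1.49 Å at the reactant end of the path and C5-C3 at 1.73 Å at the transition state. The forecast of 2.00 Å for C5-C3 came out 0.27 Å too long. Turn to the link between O1 and C9, where you find C9-O1 at 1.39 Å at the reactant end of the path and C9-O1 at 1.97 Å at the transition state. The forecast of 1.90 Å for C9-O1 came out 0.07 Å too short, which counts as a hit. For the link between C9 and C3 the computed path has C9-C3 at 1.88 Å and C9-C3 at 1.51 Å at the product end of the path.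

Bond orders come next, and here the charges are IAO charges and the bond orders are of Wiberg's kind, in the IAO basis, at B3LYP-D3(BJ)/def2-SVP. The three forming and breaking bonds come with C9-C3 with a bond order of 0.48 at the transition state, C5-C3 with a bond order of 0.61 and C9-O1 with a bond order of 0.28. Beside them stands C5-O1 with a bond order of 1.44. Look at the bridging oxygen, which has -0.37 e on O1 at the reactant end of the path and -0.47 e on O1 at the transition state. The acetyl carbon shows 0.53 e on C9 at the reactant end of the path and 0.47 e on C9 at the transition state.

How far has each bond come? C9-C3 has covered 47% of the way to its product bond order, C5-C3 has covered 40% of the way to its product bond order and C9-O1 has covered 71% of the way to its product bond order. C9-O1 is further along than C5-C3 at the transition state. The same three bonds give a synchronicity of 0.82 at the transition state. On average the three forming and breaking bonds stand at 53% of their change in bond order at the transition state. The blind forecast that the transition state would be central holds: this is a central transition state.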